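`O=C[C:4](C=O)=[S+:3][O-:1].CS[CH:9]=[CH2:6]`

Five atoms, C4, S3, O1, C6 and C9, form the ring of the reacting atoms at the saddle point of the step `O=C[C:4](C=O)=[S+:3][O-:1].CS[CH:9]=[CH2:6]>>CS[C@@H:9]1[C:4](C=O)(C=O)[S:3][O:1][CH2:6]1`. The step drawn here, read from left to right, is a 1,3-dipolar cycloaddition of a sulfine (a thiocarbonyl oxide) to an alkene. The saddle point has the exo shape, with the methylthio group as the reference group. In `O=C[C:4](C=O)=[S+:3][O-:1]`, C4 carries two aldehyde groups and a double bond to S3; S3 bears the positive charge and is bonded to O1, which bears the negative charge. In `[CH2:6]=[CH:9]SC`, C9 carries the methylthio group and a double bond to C6. Two bonds form, C4-C9 and O1-C6, and these give the ring of the product `CS[C@H:9]1[CH2:6][O:1][S:3][C:4]1(C=O)C=O`. C4-S3 drops to a single bond, and so does C9-C6.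

The saddle point and the minima on both sides were optimised at B3LYP-D3(BJ)/def2-SVP, and every other level here is a single point on those structures. How high is the barrier at the level of the optimisation? What do the other levels give for this same saddle point, and what reaction energy goes with each?

Unless something else is named, an energy here is an electronic energy at B3LYP-D3(BJ)/def2-SVP in the gas phase and a barrier is counted from the separated molecules. The calculation at the level of the optimisation arrives at a barrier that comes to 3.5 kcal/mol in electronic energy above the separated molecules at B3LYP-D3(BJ)/def2-SVP in the gas phase. The overall change from the two molecules to the ring comes out as a reaction energy of -41.4 kcal/mol in electronic energy between the separate, relaxed molecules of the two sides at B3LYP-D3(BJ)/def2-SVP in the gas phase.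

One functional with two basis sets comes next, M06-2X/6-311+G(d,p) and then M06-2X/def2-TZVP. The single point with the former yields a barrier that comes to 10.7 kcal/mol in electronic energy above the separated molecules at M06-2X/6-311+G(d,p)//B3LYP-D3(BJ)/def2-SVP in the gas phase. For the overall change it yields a reaction energy of -47.4 kcal/mol in electronic energy between the separate, relaxed molecules of the two sides at M06-2X/6-311+G(d,p)//B3LYP-D3(BJ)/def2-SVP in the gas phase. With B3LYP-D3(BJ)/def2-SVP as the reference, M06-2X/6-311+G(d,p)//B3LYP-D3(BJ)/def2-SVP gives a barrier, counted from the separated molecules, that is 7.2 kcal/mol higher, in electronic energy in the gas phase. The second basis set brings a barrier that comes to 17.4 kcal/mol in electronic energy above the separated molecules at M06-2X/def2-TZVP//B3LYP-D3(BJ)/def2-SVP in the gas phase. The overall change then stands at a reaction energy of -36.6 kcal/mol in electronic energy between the separate, relaxed molecules of the two sides at M06-2X/def2-TZVP//B3LYP-D3(BJ)/def2-SVP in the gas phase. With B3LYP-D3(BJ)/def2-SVP as the reference, M06-2X/def2-TZVP//B3LYP-D3(BJ)/def2-SVP gives a barrier, counted from the separated molecules, that is 13.9 kcal/mol higher, in electronic energy in the gas phase.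

Two further functionals remain. The saddle point is assigned a barrier that comes to 11.7 kcal/mol in electronic energy above the separated molecules at PBE0-D3(BJ)/def2-TZVP//B3LYP-D3(BJ)/def2-SVP in the gas phase. The same single points on the minima supply a reaction energy of -34.7 kcal/mol in electronic energy between the separate, relaxed molecules of the two sides at PBE0-D3(BJ)/def2-TZVP//B3LYP-D3(BJ)/def2-SVP in the gas phase. With B3LYP-D3(BJ)/def2-SVP as the reference, PBE0-D3(BJ)/def2-TZVP//B3LYP-D3(BJ)/def2-SVP gives a barrier, counted from the separated molecules, that is 8.2 kcal/mol higher, in electronic energy in the gas phase. The last level in the series yields a barrier that comes to 14.4 kcal/mol in electronic energy above the separated molecules at ωB97X-D/6-311+G(d,p)//B3LYP-D3(BJ)/def2-SVP in the gas phase. Its figure for the overall change is a reaction energy of -41.7 kcal/mol in electronic energy between the separate, relaxed molecules of the two sides at ωB97X-D/6-311+G(d,p)//B3LYP-D3(BJ)/def2-SVP in the gas phase. With B3LYP-D3(BJ)/def2-SVP as the reference, ωB97X-D/6-311+G(d,p)//B3LYP-D3(BJ)/def2-SVP gives a barrier, counted from the separated molecules, that is 10.9 kcal/mol higher, in electronic energy in the gas phase.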